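`Fc1ccc[c:8]([B:3]2OCCO2)c1.C[C:6](=[O:7])[OH:2]`

I start with the ring of six reacting atoms: B3, C8, H2, O2, C6 and O7. I walk around it once: B3 to C8, C8 to H2, H2 to O2, O2 to C6, C6 to O7, O7 back to B3. The reaction as drawn is `Fc1ccc[c:8]([B:3]2OCCO2)c1.C[C:6](=[O:7])[OH:2]>>Fc1ccc[cH:8]c1.C[C:6]([O:7][B:3]1OCCO1)=[O:2]`. The step drawn here, read from left to right, is a protonolysis of a carbon-boron bond by a carboxylic acid through a six-membered ring.

Now I read the drawing. On the left, B3 sits on C8, a carbon of the fluorinated benzene ring. B3 also carries two oxygens of its own ring. H2 sits on O2 of the acid. O7 is the doubly bonded oxygen on C6. On the right, the former H2 sits on C8 and B3 sits on O7. So B3-O7 forms and C8-H2 forms. B3-C8 breaks and H2-O2 breaks. O2-C6 rises to a double bond and C6-O7 drops to a single bond. The fluorine stays on its carbon. The two oxygens on B3 stay in their ring. I commit to that list of bonds.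

I fix my terms now. Barriers are counted from the complex of the two partners; unless something else is named they are given in electronic energy, in the gas phase, at B3LYP-D3(BJ)/def2-SVP. The charges are IAO charges and the bond orders are of Wiberg's kind, in the IAO basis.

I follow the path from the reactant end. I look at B3 and O7, then at C8 and H2, then at the two bonds that must break. At 1% of the stretch of the path in which the bonds change the electronic energy at B3LYP-D3(BJ)/def2-SVP in the gas phase is 7.5 kcal/mol above the complex of the two partners, with B3-O7 at 2.17 Å (bond order 0.19), C8-H2 at 2.20 Å (0.03), B3-C8 at 1.57 Å (0.94), H2-O2 at 0.98 Å (0.79).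

I move on along the stretch. Where does the transition state lie? The transition state comes at 71% of the stretch of the path in which the bonds change. I take the same four bonds there: B3-O7, C8-H2, B3-C8 and H2-O2. At 71% of the stretch of the path in which the bonds change the electronic energy at B3LYP-D3(BJ)/def2-SVP in the gas phase is 26.5 kcal/mol above the complex of the two partners, with B3-O7 at 1.53 Å (bond order 0.72), C8-H2 at 1.34 Å (0.40), B3-C8 at 1.78 Å (0.61), H2-O2 at 1.29 Å (0.37). The point at 71% of that stretch is not the path's end: its energy stands 41.3 kcal/mol above the minimum at the product end of the path. The calculation gives a reaction energy of -14.8 kcal/mol in electronic energy between the minima at the two ends of the path at B3LYP-D3(BJ)/def2-SVP in the gas phase.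

How high is the climb from the complex? The computed climb comes out as a barrier in electronic energy above the complex of the two partners at B3LYP-D3(BJ)/def2-SVP in the gas phase that comes to 26.5 kcal/mol. Right beside it stands a barrier in electronic energy above the complex of the two partners at ωB97M-V/def2-TZVP//B3LYP-D3(BJ)/def2-SVP in the gas phase that comes to 29.3 kcal/mol.

I turn to the order of events. Along the path the bonds change in one stage. Do H2-O2 and C8-H2 change together or one after the other? Along the path H2-O2 and C8-H2 change together.

Now the boron. Where does B3-O7 reach the middle of its change? B3-O7 reaches half of its change at 43% of the stretch of the path in which the bonds change. And B3-C8, the bond that B3 loses? B3-C8 reaches half of its change at 74% of that stretch.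

Which bond is further along at the transition state, B3-O7 or H2-O2? B3-O7 is further along than H2-O2 at the transition state.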